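Note to self: start with what hangs on the reacting atoms. In the sulfine `C[C:4](C)=[S+:5][O-:2]`, C4 carries two methyl groups and a double bond to S5; S5 bears the formal positive charge, and O2, bonded to S5, bears the formal negative one. In the alkyne `C[C:8]#[C:3]c1ccc([N+](=O)[O-])cc1`, C8 carries one methyl group and C3 carries an aryl ring, a benzene ring with a nitro group para to C3. The whole step as drawn: `C[C:4](C)=[S+:5][O-:2].C[C:8]#[C:3]c1ccc([N+](=O)[O-])cc1>>C[C:4]1(C)[S:5][O:2][C:8](C)=[C:3]1c1ccc([N+](=O)[O-])cc1`. As drawn, from left to right, this step is a 1,3-dipolar cycloaddition of a sulfine (a thiocarbonyl oxide) to an alkyne.

Two separate molecules on the left, one on the right: `C[C:4]1(C)[S:5][O:2][C:8](C)=[C:3]1c1ccc([N+](=O)[O-])cc1`, neutral as drawn, with a ring of five atoms running C4, S5, O2, C8, C3 and back to C4. Two bonds are new on the product side. C4-C3 forms between the carbon with the two methyl groups and the carbon with the aryl ring, so these two substituted carbons are neighbours in the ring. O2-C8 forms between the negatively charged oxygen of the sulfine and the alkyne carbon with the methyl group. C4-S5 drops to a single bond, and C4 ends up with four single bonds: to two methyl carbons, to S5 and to C3. C3-C8 is a triple bond on the left and a double bond on the right, now inside the ring, with the aryl ring at the C3 end and the methyl group and O2 at the C8 end. Both formal charges are gone on the right.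

Only the level of the energy changes: the geometries are those of B3LYP-D3(BJ)/def2-SVP; reaction energies are differences between the separate, relaxed molecules of the two sides; electronic energies in the gas phase are used throughout. For this step the calculation gives a reaction energy of -55.7 kcal/mol at B3LYP-D3(BJ)/def2-SVP and of -46.5 kcal/mol at ωB97M-V/def2-TZVP: a shift of +9.2 kcal/mol. Within the class, over 679 counted steps, the same change of level shifts the reaction energy by +11.6 kcal/mol in the median, by +9.0 kcal/mol to +13.7 kcal/mol in eight of ten; this step, one of those counted, lies inside that span. With a further step of this class in hand, add 11.6 kcal/mol to its reaction energy at B3LYP-D3(BJ)/def2-SVP to estimate the one at ωB97M-V/def2-TZVP; the margin is 2.6 kcal/mol, as far as that span reaches from the median; the margin tells how well the one level can stand in for the other in this class, not how accurate either is. Worked on this step, -55.7 kcal/mol plus 11.6 kcal/mol makes -44.1 kcal/mol, where ωB97M-V/def2-TZVP gives -46.5 kcal/mol; 2.4 kcal/mol apart, inside the margin.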